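The reaction as drawn, `[H]/N=[C:9](\N)[CH:3]=O.C[CH:1]=[CH2:8]>>[H]/N=[C:9](\N)[CH:1](C)[CH2:8][CH:3]=O`, puts an amidine carbon next to a formyl carbon in one molecule and sets a carbon-carbon double bond in the other. A class means here the same pattern of bonds that form, break or change their order, between the same elements; its members are steps of two public data sets, computed anew.

What stands on the two reacting carbons of the first molecule, `[H]/N=[C:9](\N)[CH:3]=O`? C9 bears an imine nitrogen, doubly bonded and carrying one hydrogen, and an amino group, and a single bond joins it to C3. C9 carries no hydrogen of its own. C3 is the carbon of a formyl group: it bears one hydrogen and a doubly bonded oxygen.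

And the second molecule, `[CH2:8]=[CH:1]C`? This is propene. C1 bears a methyl group and one hydrogen, and C8 is the methylene end with two hydrogens. The double bond C1-C8 joins them.

Which bonds change? C9-C3 breaks. C1-C9 forms, and C8-C3 forms, so two bonds form and one breaks. C1-C8 drops to a single bond. No bond to nitrogen or to oxygen stands among the changes, and the methyl group on C1 takes no part in them. At the saddle point the reacting atoms C1, C8, C3 and C9 form a ring of four atoms.

What is new in the product, `[H]/N=[C:9](\N)[CH:1](C)[CH2:8][CH:3]=O`? The amidine carbon C9 is bonded to C1, and the formyl carbon C3 is bonded to C8, in a chain that runs C9, C1, C8, C3. C1 now bears the amidine carbon, the methyl group, one hydrogen and C8, and C8 is a methylene group that carries the formyl group.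

Geometries from B3LYP-D3(BJ)/def2-SVP; on them electronic energies in the gas phase, barriers from the separated molecules. The barrier of this step: 51.7 kcal/mol at M06-2X/def2-TZVP; 52.2 kcal/mol at ωB97M-V/def2-TZVP; the move, +0.5 kcal/mol. Over 189 steps of the class, computed alike, that change has a median of +0.1 kcal/mol; its middle eight tenths run from -1.0 kcal/mol to +1.5 kcal/mol: this step lies inside that span. The class's median move, +0.1 kcal/mol, is small: what counts on a next step of this class computed alike is the allowance: the barrier at M06-2X/def2-TZVP with the median added came within 1.4 kcal/mol of the barrier at ωB97M-V/def2-TZVP in eight of ten or more of these steps. On this step itself 51.7 kcal/mol with the median added gives 51.8 kcal/mol, 0.4 kcal/mol from the 52.2 kcal/mol at ωB97M-V/def2-TZVP: within that allowance; with nothing added the two barriers lie 0.5 kcal/mol apart; this step is itself among the 189 steps counted.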